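Both paths start from the same two molecules, `CC[C:8]#[N+:9][CH2-:2]` and `C1C[CH:7]=[CH:3]O1`. I read the open chain now. C8 carries the ethyl group. N9 carries the plus charge. C2 is the end of the chain and carries the minus charge. C8 and C2 are the two carbons that take up new bonds. Now the ring partner. It has one double bond, C3-C7. C3 is bonded to the ring oxygen, and C7 is bonded to a ring methylene. On either path, two bonds form, C8-N9 drops from a triple to a double bond, and C3-C7 drops to a single bond. The ethyl group stays on C8. Each product has two five-membered rings sharing one edge, and it carries no formal charges.

So what differs? Only the pairing. Path 2 makes C8-C3 and C2-C7: `CC[C:8]#[N+:9][CH2-:2].C1C[CH:7]=[CH:3]O1>>CC[C:8]1=[N:9][CH2:2][C@H:7]2CCO[C@@H:3]12`. Path 1 swaps the partners and makes C8-C7 and C2-C3: `CC[C:8]#[N+:9][CH2-:2].C1C[CH:7]=[CH:3]O1>>CC[C:8]1=[N:9][CH2:2][C@@H:3]2OCC[C@H:7]12`. I can tell the products apart by one contact. In the product of path 2, the carbon on the ring oxygen is bonded to C8. In the product of path 1, that carbon is bonded to C2.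

That leaves three open questions. How far have the new bonds come at each saddle point? How high is each barrier? Can I name one path over the other?

I need a measure for the bonds, and bond orders are Wiberg bond orders in the IAO basis, at B3LYP-D3(BJ)/def2-SVP. I start with path 2. C8-C3 stands at 24% of its change in bond order at the transition state of path 2, and C2-C7 stands at 23% of its change in bond order. Now path 1, with the same question. C8-C7 stands at 24% of its change in bond order at the transition state of path 1, and C2-C3 stands at 24% of its change in bond order.

Next come the energies, and I fix their terms. Here the level is ωB97M-V/def2-TZVP//B3LYP-D3(BJ)/def2-SVP in the gas phase, energies are told in electronic energy and a barrier is measured from the separated molecules, save where something else is named. I put the two barriers side by side. The barrier in electronic energy above the separated molecules at ωB97M-V/def2-TZVP//B3LYP-D3(BJ)/def2-SVP in the gas phase on path 1, 9.2 kcal/mol, and that on path 2, 8.3 kcal/mol, are about the same. As for the spacing, the barrier in electronic energy above the separated molecules at ωB97M-V/def2-TZVP//B3LYP-D3(BJ)/def2-SVP in the gas phase of path 2 and that of path 1 lie 0.9 kcal/mol apart, which counts as about the same. Can I name a path now? Path 2 and path 1 lie too close to name a winner. I commit to that and move on.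

What sets the two saddle points apart? I go back to the new bonds. Does one of them run in front on path 2? C8-C3 and C2-C7 are about equally far along at the transition state of path 2. I ask the same of path 1. C2-C3 and C8-C7 are about equally far along at the transition state of path 1. Where do the saddle points stand on the way from the starting molecules to the products? The transition state is early in both paths. Now I hold the two paths against each other. The two paths are about the same in the mean share of their change in bond order that the two forming bonds have made and the synchronicity, all at the transition state.

The two products are different molecules, so I compare them as well. The reaction energy in electronic energy between the separate, relaxed molecules of the two sides at ωB97M-V/def2-TZVP//B3LYP-D3(BJ)/def2-SVP in the gas phase on path 1, -78.8 kcal/mol, and that on path 2, -78.1 kcal/mol, are about the same. One last look at the two barriers. The barrier in electronic energy above the separated molecules at B3LYP-D3(BJ)/def2-SVP in the gas phase on path 1, 5.8 kcal/mol, and that on path 2, 5.2 kcal/mol, are about the same.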